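`C1CC1[C:3]#[N+:9][O-:4].COB(OC)[C:7]#[CH:2]>>COB(OC)[c:7]1[o:4][n:9][c:3](C2CC2)[cH:2]1`

`C1CC1[C:3]#[N+:9][O-:4].C[C:7]#[CH:2]>>C[c:7]1[o:4][n:9][c:3](C2CC2)[cH:2]1`

As drawn, from left to right, either reaction is a 1,3-dipolar cycloaddition of a nitrile oxide to an alkyne.

The single change between the two structures is the group on C7 of the alkyne: a dimethoxyboryl group, its boron bonded to C7 and to two methoxy oxygens, in the dimethoxyboryl member, and a methyl group in the methyl member. The partner is the same in both members, a nitrile oxide whose C3 carries a cyclopropyl ring and is triple-bonded to N9; N9 bears the positive formal charge and is bonded to O4, which bears the negative one. In each alkyne C7 is triple-bonded to C2, and C2 carries a hydrogen. Two new bonds form in both reactions: C3-C2 forms between the nitrile oxide carbon and the terminal alkyne carbon, and O4-C7 forms between the nitrile oxide oxygen and the substituted alkyne carbon. No bond breaks as drawn. The changed group stands directly on a reacting atom, C7, which gains a bond to O4. The products are isoxazoles, five-membered rings running C7, O4, N9, C3, C2. Each keeps its cyclopropyl ring on C3 and a hydrogen on C2, and carries on C7 the group of its member.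

The two barriers have one kind of zero: the separated molecules; gaps of 1.0 kcal/mol or less are left uncalled; all barriers here are electronic energies in the gas phase; the energies at both levels rest on the geometries optimised at B3LYP-D3(BJ)/def2-SVP. At B3LYP-D3(BJ)/def2-SVP the barrier is 5.4 kcal/mol for the dimethoxyboryl member and 10.1 kcal/mol for the methyl member; between the two lies a gap of 4.7 kcal/mol, the dimethoxyboryl member being the lower. At B3LYP-D3(BJ)/def2-TZVP the calculation gives 8.7 kcal/mol for the dimethoxyboryl member and 12.4 kcal/mol for the methyl member; between the two lies a gap of 3.7 kcal/mol, the dimethoxyboryl member being the lower. The change from B3LYP-D3(BJ)/def2-SVP to B3LYP-D3(BJ)/def2-TZVP moves the dimethoxyboryl member's barrier by +3.3 kcal/mol and the methyl member's by +2.3 kcal/mol; taken as the methyl member's barrier less the dimethoxyboryl member's, the gap is +4.7 kcal/mol at B3LYP-D3(BJ)/def2-SVP and +3.7 kcal/mol at B3LYP-D3(BJ)/def2-TZVP, a move of 1.0 kcal/mol. Taking the counted pairs of the class together, 101 pairs of 82 reactions, barriers move by 2.5 kcal/mol in the median, gaps by 0.3 kcal/mol, each taken without its sign; in eight of ten pairs the gap moves by 0.8 kcal/mol at most; among the 51 pairs with a called gap at B3LYP-D3(BJ)/def2-SVP the order is the same at B3LYP-D3(BJ)/def2-TZVP for 43, the other way round for none and too close to call for 8; this pair is among those counted. Turning to a further pair of the class, the gap at B3LYP-D3(BJ)/def2-SVP stands for the gap at B3LYP-D3(BJ)/def2-TZVP, give or take 0.8 kcal/mol in eight cases of ten; against a gap's 0.3 kcal/mol, a barrier's own median move is 2.5 kcal/mol: twice as much or more; these numbers leave aside how near either level comes to the truth. With 1.0 kcal/mol, the move of this pair's gap lies beyond the 0.8 kcal/mol that eight of ten keep; the pair's order holds: the dimethoxyboryl member has the lower barrier at B3LYP-D3(BJ)/def2-SVP and at B3LYP-D3(BJ)/def2-TZVP.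

How often such an estimate holds was counted on some computed cases of the class; for further cases it may hold less often.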